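Student: When this diazo ester meets this alkene, what happens along the way from two molecules to one ring?

Tutor: Begin with what the drawings tell you. One partner is `COC(=O)[CH:4]=[N+:3]=[N-:5]`. Its carbon C4 carries one hydrogen and the methyl ester group, and it is drawn with a double bond to N3. N3 has a formal positive charge, and the end nitrogen N5 has a formal negative one. The other partner is `CC[C:7](C)=[CH2:6]`. Here C6 is a methylene end with nothing but two hydrogens, while C7 carries a methyl group and an ethyl group. The product is `CC[C@:7]1(C)[N:5]=[N:3][C@H:4](C(=O)OC)[CH2:6]1`, a ring of five atoms as drawn, made up of two nitrogens and three carbons.

Now compare the two sides bond by bond. C4-C6 forms, joining the ester-bearing carbon to the methylene end. N5-C7 forms, joining the end nitrogen to the carbon with the two alkyl groups. C4-N3 drops to a single bond, and C6-C7 drops to a single bond as well. In the product N3 and N5 share a double bond and the formal charges are gone. At the transition state the reacting atoms form a ring of five atoms, and the ester carbonyl group is s-trans to the reacting C4-N3 double bond.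

That leaves several things the drawings do not tell. Where on the path does the transition state lie? How far has each of the two new bonds come there? How high is the barrier? Does anything interrupt the path between the two ends?

Two conventions are needed for the walk. For the energies, barriers are counted from the complex of the two partners; unless something else is named they are given in electronic energy, in the gas phase, at B3LYP-D3(BJ)/def2-SVP. For the bonds, the bond orders are of Wiberg's kind, in the IAO basis.

Start at the reactant end and look at the two gaps that have to close, the one from C4 to C6 and the one from N5 to C7. In the calculation, 3% into the stretch of the path in which the bonds change, the electronic energy at B3LYP-D3(BJ)/def2-SVP in the gas phase stands at 11.7 kcal/mol above the complex of the two partners; C4-C6 is 2.61 Å long (bond order 0.06), N5-C7 is 2.53 Å long (0.06).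

Next, look for the top of the profile. On this path the transition state comes at 38% of the stretch of the path in which the bonds change, and judged by how far the bond changes have come, the transition state is early. Look again at the same two contacts at that place: 38% into the stretch of the path in which the bonds change, the electronic energy at B3LYP-D3(BJ)/def2-SVP in the gas phase stands at 21.1 kcal/mol above the complex of the two partners; C4-C6 is 2.23 Å long (bond order 0.36), N5-C7 is 2.21 Å long (0.32). As to how the two new bonds compare there, C4-C6 and N5-C7 are about equally far along at the transition state.

The top of the profile gives the barrier, and the computed path has a 21.1 kcal/mol barrier in electronic energy above the complex of the two partners at B3LYP-D3(BJ)/def2-SVP in the gas phase. A second energy evaluation on the same geometries yields a 24.1 kcal/mol barrier in electronic energy above the complex of the two partners at ωB97M-V/def2-TZVP//B3LYP-D3(BJ)/def2-SVP in the gas phase.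

Beyond the top, a useful mark for each new bond is its midpoint. For the carbon-carbon contact, C4-C6 is half changed at 47% of the stretch of the path in which the bonds change. For the nitrogen-carbon contact, N5-C7 is half changed at 51% of that stretch. On the question of interruptions, the path has a single stage.

Finally, move toward the product end and inspect the ring that is closing, once more through the same two distances and their bond orders: 77% into the stretch of the path in which the bonds change, the electronic energy at B3LYP-D3(BJ)/def2-SVP in the gas phase stands at 0.0 kcal/mol above the complex of the two partners; C4-C6 is 1.76 Å long (bond order 0.86), N5-C7 is 1.87 Å long (0.73).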